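`C[C@H:2]1[O:3][CH:7]=[C:9]1Cl`

The bonds to track are O3-C2, O3-C7, C7-C9 and C9-C2, in `C[C@H:2]1[O:3][CH:7]=[C:9]1Cl>>C/[CH:2]=[C:9](\Cl)[CH:7]=[O:3]`. The reactant is a four-membered ring holding one oxygen and three carbons. Only one bond is lost outright: O3-C2 breaks, and the ring opens there. The other three change order. O3-C7 rises to a double bond, which makes C7 the aldehyde carbon of the product. C7-C9 drops to a single bond. C9-C2 rises to a double bond, and C2, drawn as a stereocentre in the ring, ends up as an alkene carbon. The methyl group stays on C2 and the chlorine stays on C9. Nothing new joins the molecule and nothing leaves it.

As drawn, from left to right, this step is a four-electron ring opening of a 2H-oxete.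

A synthetic chemist reading this wants one number for the cost of opening that ring, and a computational study offers several. So the questions are plain. How high is the climb to the saddle point? How far does that figure move when the method changes on the same structures? And what becomes of it with a solvent around the molecule?

To keep the numbers straight, energies are given in electronic energy at ωB97M-V/def2-TZVP//B3LYP-D3(BJ)/def2-SVP in the gas phase, unless something else is named, and a barrier is counted from the reactant at its lowest located minimum. For this ring opening, the calculation arrives at a 26.5 kcal/mol barrier in electronic energy above the reactant at its lowest located minimum at ωB97M-V/def2-TZVP//B3LYP-D3(BJ)/def2-SVP in the gas phase.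

That is one quote for this saddle point, and three others stand beside it. Keeping the structures of the saddle point and of the minima on both sides as B3LYP-D3(BJ)/def2-SVP gave them, the barrier in electronic energy above the reactant at its lowest located minimum in the gas phase is 23.3 kcal/mol at B3LYP-D3(BJ)/def2-SVP, 29.3 kcal/mol at M06-2X/def2-TZVP, 26.2 kcal/mol at ωB97X-D/6-311+G(d,p) and 26.5 kcal/mol at ωB97M-V/def2-TZVP.

Each of the methods can now be held against the one that supplied the structures. Set against B3LYP-D3(BJ)/def2-SVP, M06-2X/def2-TZVP//B3LYP-D3(BJ)/def2-SVP raises the barrier, counted from the reactant at its lowest located minimum, by 5.9 kcal/mol, both in electronic energy in the gas phase. On the same footing, set against B3LYP-D3(BJ)/def2-SVP, ωB97X-D/6-311+G(d,p)//B3LYP-D3(BJ)/def2-SVP raises the barrier, counted from the reactant at its lowest located minimum, by 2.8 kcal/mol, both in electronic energy in the gas phase.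

Last comes the surrounding medium, with two solvents, each treated by two continuum models. For the first solvent, going from the gas phase to a conductor-like polarizable continuum model of acetonitrile at B3LYP-D3(BJ)/def2-SVP, in electronic energy, lowers the barrier, counted from the reactant at its lowest located minimum, by 1.4 kcal/mol. With its other model, going from the gas phase to the SMD (solvation model based on density) continuum model of acetonitrile at B3LYP-D3(BJ)/def2-SVP, in electronic energy, lowers the barrier, counted from the reactant at its lowest located minimum, by 1.1 kcal/mol. Turning to the second solvent, going from the gas phase to a conductor-like polarizable continuum model of toluene at B3LYP-D3(BJ)/def2-SVP, in electronic energy, moves the barrier, counted from the reactant at its lowest located minimum, by 0.7 kcal/mol, which counts as about the same. With its other model, going from the gas phase to the SMD (solvation model based on density) continuum model of toluene at B3LYP-D3(BJ)/def2-SVP, in electronic energy, moves the barrier, counted from the reactant at its lowest located minimum, by 0.5 kcal/mol, which counts as about the same.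

That leaves where the step leads: to the open-chain chloro aldehyde drawn on the right.

The step shows a reaction energy in electronic energy between the minima at the two ends of the path at B3LYP-D3(BJ)/def2-SVP in the gas phase that comes to -30.4 kcal/mol.

The step has a reaction energy in electronic energy between the minima at the two ends of the path at ωB97M-V/def2-TZVP//B3LYP-D3(BJ)/def2-SVP in the gas phase that comes to -26.3 kcal/mol.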